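Student: Which bonds change when this ring gives off dinitrogen, and what sits at the atoms involved?

Tutor: Start with the groups beside the reacting atoms in the reaction as drawn: `CC(C)O[C:4]1=[C:3](C)[CH2:9][N:5]=[N:2][CH2:1]1>>CC(C)O[C:4]([C:3](C)=[CH2:9])=[CH2:1].[N:2]#[N:5]`. As drawn, from left to right, this step is a retro-Diels-Alder loss of dinitrogen from a 3,6-dihydropyridazine to a diene. The reactant is a six-membered ring of four carbons and two nitrogens. An isopropoxy group sits on C4 through its oxygen, and a methyl group sits on C3; these two carbons share the ring's carbon-carbon double bond. Each has one methylene neighbour, C1 on C4 and C9 on C3, and neither methylene bears a substituent. C1 is bonded to N2 and C9 to N5, and N2 and N5 are joined by a double bond. C1-N2 and C9-N5 break. The two nitrogens leave as dinitrogen, in which N5-N2 rises to a triple bond. The four carbons make up the open-chain product. In it C1-C4 rises to a double bond, C3-C9 rises to a double bond, and C4-C3 drops to a single bond. C1 and C9 are the end carbons of that diene, and C4 and C3 are its inner carbons.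

The level is B3LYP-D3(BJ)/def2-SVP throughout, and the kind of energy is electronic; the geometries are those optimised in the gas phase, and a solvent model enters by single-point energies on them; the zero of every barrier is the reactant at its lowest located minimum. In the gas phase this step's barrier is 11.2 kcal/mol; in a conductor-like polarizable continuum model of toluene it is 12.3 kcal/mol: a change of +1.1 kcal/mol. With 345 steps of this class counted, eight of ten shifts lie from +0.5 kcal/mol to +1.2 kcal/mol, around a median of +1.0 kcal/mol; this step is one of the counted; it lies within that span. With a further step of the class in view, the estimate of the barrier in the conductor-like model of toluene is the value in the gas phase plus 1.0 kcal/mol, plus or minus 0.5 kcal/mol (so far does the span reach from its median); the margin speaks of the shift alone and leaves open whether the continuum model is right. For the step at hand, 11.2 kcal/mol plus 1.0 kcal/mol gives 12.2 kcal/mol, while the conductor-like model of toluene gives 12.3 kcal/mol, and that leaves 0.1 kcal/mol, inside the margin; had nothing been added, 1.1 kcal/mol would lie between the two.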